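The aldehyde `CC(C)[CH:6]=[O:8]` has an isopropyl group and a hydrogen on its carbonyl carbon C6, and O8 is the carbonyl oxygen. In the ketene `C[CH:3]=[C:1]=O`, C3 carries a methyl group and a hydrogen, while C1 stands between C3 and the ketene oxygen. In this step C3-C6 forms and C1-O8 forms. C3-C1 drops to a single bond, and C6-O8 drops to a single bond. The product `CC(C)[C@@H]1OC(=O)[C@H]1C` contains a ring of four atoms.

A chemist asking for the barrier of this step meets several numbers for one and the same saddle point. Which kind of energy is being quoted? From what starting point is it counted? How far apart do the numbers lie?

Barriers are counted from the separated molecules; unless something else is named they are given in electronic energy, in the gas phase, at ωB97M-V/def2-TZVP//B3LYP-D3(BJ)/def2-SVP. For the bare electronic picture, the calculation arrives at a barrier in electronic energy above the separated molecules at ωB97M-V/def2-TZVP//B3LYP-D3(BJ)/def2-SVP in the gas phase that comes to 22.5 kcal/mol. Next in line stands a barrier in electronic energy with zero-point energy above the separated molecules at ωB97M-V/def2-TZVP//B3LYP-D3(BJ)/def2-SVP in the gas phase that comes to 24.2 kcal/mol. The step to heat content brings a barrier in enthalpy above the separated molecules at ωB97M-V/def2-TZVP//B3LYP-D3(BJ)/def2-SVP in the gas phase that comes to 23.5 kcal/mol. Moving on to free energy, the same saddle point has a barrier in free energy (harmonic, 1 atm) above the separated molecules at ωB97M-V/def2-TZVP//B3LYP-D3(BJ)/def2-SVP in the gas phase that comes to 36.1 kcal/mol. The Grimme treatment of the low modes gives a barrier in free energy (low modes after Grimme, 1 atm) above the separated molecules at ωB97M-V/def2-TZVP//B3LYP-D3(BJ)/def2-SVP in the gas phase that comes to 36.9 kcal/mol.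

The standard state of a free energy for dissolved molecules says that each species is counted at a fixed concentration and that a fixed gas pressure no longer serves as the reference. On that footing, the harmonic treatment has a barrier in free energy (harmonic, 1 M) above the separated molecules at ωB97M-V/def2-TZVP//B3LYP-D3(BJ)/def2-SVP in the gas phase that comes to 34.3 kcal/mol. The Grimme treatment then shows a barrier in free energy (low modes after Grimme, 1 M) above the separated molecules at ωB97M-V/def2-TZVP//B3LYP-D3(BJ)/def2-SVP in the gas phase that comes to 35.0 kcal/mol.

That leaves the starting point. The aldehyde and the ketene can first come into contact, and this gives the count a second zero. For the partners already in contact, the calculation has a barrier in electronic energy above the complex of the two partners at ωB97M-V/def2-TZVP//B3LYP-D3(BJ)/def2-SVP in the gas phase that comes to 25.6 kcal/mol. The free-energy figure for the same pair is a barrier in free energy (harmonic, 1 atm) above the complex of the two partners at ωB97M-V/def2-TZVP//B3LYP-D3(BJ)/def2-SVP in the gas phase that comes to 29.6 kcal/mol.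

How far apart do the two starting points lie? Counted from the complex of the two partners the barrier in electronic energy at B3LYP-D3(BJ)/def2-SVP in the gas phase is 4.1 kcal/mol higher than counted from the separated molecules. Keep basis-set superposition in mind: with a double-zeta basis, partners that sit close use each other's basis functions, so the complex and the saddle point both come out a few kcal/mol too low relative to the separated molecules.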